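`CS[C:6](=[S:5])[O:7][C@H:1](C(C)(C)C)[CH2:8][N+](=O)[O-]`

Take a look at the ring of six atoms in which the bonds change: H8, C8, C1, O7, C6 and S5. Here is the step as drawn, with those atoms labelled except H8, a hydrogen that starts on C8: `CS[C:6](=[S:5])[O:7][C@H:1](C(C)(C)C)[CH2:8][N+](=O)[O-]>>CS[C:6]([SH:5])=[O:7].CC(C)(C)/[CH:1]=[CH:8]/[N+](=O)[O-]`. As drawn, from left to right, this step is a Chugaev elimination.

What do you see on the left? C6 carries the methylsulfanyl group, a double bond to S5 and a single bond to O7. O7 is joined to C1, which bears a tert-butyl group, and C1 is joined to C8, which bears the nitro group and H8. On the right you have two molecules: one holds C6, with S5 now carrying the former H8, and the other holds C1 and C8 with the tert-butyl and nitro groups.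

Which bonds must change? H8-S5 forms. H8-C8 breaks, and C1-O7 breaks. C8-C1 rises to a double bond, O7-C6 rises to a double bond, and C6-S5 drops to a single bond. That makes six bonds, one for each side of the ring.

You need two conventions for the walk. Unless something else is named, an energy here is an electronic energy at B3LYP-D3(BJ)/def2-SVP in the gas phase, and a barrier is counted from the minimum at the reactant end of the path. By bond order is meant the Wiberg bond order in the IAO basis, by charge the IAO charge.

Now keep your eye on three bonds, H8-S5, H8-C8 and C1-O7, as you walk from the reactant end. 26% into the stretch of the path in which the bonds change, the electronic energy at B3LYP-D3(BJ)/def2-SVP in the gas phase stands at 18.0 kcal/mol above the minimum at the reactant end of the path; H8-S5 is 2.00 Å long (bond order 0.14), H8-C8 is 1.12 Å long (0.77), C1-O7 is 1.76 Å long (0.67).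

How many stages does the path have? The path has a single stage.

Where does the transition state lie? The transition state lies at 54% of the stretch of the path in which the bonds change, and judged by how far the bond changes have come, the transition state is central.

How high is the barrier? The calculation gives a barrier of 25.7 kcal/mol in electronic energy above the minimum at the reactant end of the path at B3LYP-D3(BJ)/def2-SVP in the gas phase. Right beside it comes a barrier of 30.8 kcal/mol in electronic energy above the minimum at the reactant end of the path at ωB97M-V/def2-TZVP//B3LYP-D3(BJ)/def2-SVP in the gas phase.

Do the bonds change together or one after the other? C1-O7 reaches half of its change at 47% of the stretch of the path in which the bonds change, H8-C8 reaches half of its change at 55% of that stretch, and H8-S5 reaches half of its change at 56% of that stretch.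

And what of the two bonds to H8 at the transition state? H8-C8 and H8-S5 are about equally far along at the transition state.

Now pass over the top and look again at H8, C8 and O7. 98% into the stretch of the path in which the bonds change, the electronic energy at B3LYP-D3(BJ)/def2-SVP in the gas phase stands at 10.6 kcal/mol above the minimum at the reactant end of the path; H8-S5 is 1.35 Å long (bond order 0.93), H8-C8 is 2.07 Å long (0.04), C1-O7 is 2.31 Å long (0.06). At 98% of that stretch the path is not yet at its end: the energy there lies 13.6 kcal/mol above the minimum at the product end of the path. For the whole step the calculation finds a reaction energy of -3.0 kcal/mol in electronic energy between the minima at the two ends of the path at B3LYP-D3(BJ)/def2-SVP in the gas phase.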